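Look at what sits on the reacting atoms in `c1ccc([N+:1](=[CH2:5])[O-:8])cc1.C1COC([C:2]#[CH:3])O1>>c1ccc([N:1]2[CH2:5][C:2](C3OCCO3)=[CH:3][O:8]2)cc1`. What does N1 carry? A phenyl ring, and N1 also bears the formal positive charge, with O8 as the negatively charged oxygen on it and C5 as a methylene end. And the alkyne? C3 is the terminal carbon with its one hydrogen, while C2 carries the carbon that stands between the two oxygens of a five-membered ring. Which bonds must form? Two: C5-C2 and O8-C3. In the same step, C5-N1 drops to a single bond, and C2-C3 is drawn triple on the left and double on the right. The product you see holds a five-membered ring of N1, C5, C2, C3 and O8, with the phenyl ring on N1. As drawn, from left to right, this step is a 1,3-dipolar cycloaddition of a nitrone to an alkyne.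

You now have two open questions. How high is the barrier, and how far does that number differ from level to level? The saddle point and the minima on both sides were optimised at B3LYP-D3(BJ)/def2-SVP in gas phase, and every other level you meet here is a single point on those structures. Unless the sentence names something else, read every energy as electronic energy at B3LYP-D3(BJ)/def2-SVP in the gas phase and every barrier as measured from the complex of the two partners.

What does the geometry's own level give? The calculation finds a 12.0 kcal/mol barrier above the complex of the two partners, in electronic energy at B3LYP-D3(BJ)/def2-SVP in the gas phase. And the reaction energy? The step comes with a -48.6 kcal/mol reaction energy between the minima at the two ends of the path, in electronic energy at B3LYP-D3(BJ)/def2-SVP in the gas phase.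

Now keep the structures and the basis set, and change the functional. What comes out? This single point yields a 9.8 kcal/mol barrier above the complex of the two partners, in electronic energy at PBE0-D3(BJ)/def2-SVP//B3LYP-D3(BJ)/def2-SVP in the gas phase. In electronic energy in the gas phase, the change from B3LYP-D3(BJ)/def2-SVP to PBE0-D3(BJ)/def2-SVP//B3LYP-D3(BJ)/def2-SVP lowers the barrier, counted from the complex of the two partners, by 2.2 kcal/mol. Alongside it stands a -57.5 kcal/mol reaction energy between the minima at the two ends of the path, in electronic energy at PBE0-D3(BJ)/def2-SVP//B3LYP-D3(BJ)/def2-SVP in the gas phase.

The last level changes functional and basis set alike. What do you get there? This single point comes to a 16.2 kcal/mol barrier above the complex of the two partners, in electronic energy at ωB97X-D/6-311+G(d,p)//B3LYP-D3(BJ)/def2-SVP in the gas phase. In electronic energy in the gas phase, the change from B3LYP-D3(BJ)/def2-SVP to ωB97X-D/6-311+G(d,p)//B3LYP-D3(BJ)/def2-SVP raises the barrier, counted from the complex of the two partners, by 4.2 kcal/mol. Beside that barrier stands a -46.9 kcal/mol reaction energy between the minima at the two ends of the path, in electronic energy at ωB97X-D/6-311+G(d,p)//B3LYP-D3(BJ)/def2-SVP in the gas phase.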